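For the bonds to be made and broken, the labelled reaction is the place to look: `C[C:3](=[CH2:8])[C:6](F)=[CH2:4].FC(F)(F)[CH:2]=[O:1]>>C[C:3]1=[C:6](F)[CH2:4][O:1][C@H:2](C(F)(F)F)[CH2:8]1`. As drawn, from left to right, this step is a hetero-Diels-Alder reaction of a diene with a heterodienophile.

The diene is `[CH2:8]=[C:3](C)[C:6](=[CH2:4])F`, a chain of four carbons in the sequence C8, C3, C6, C4, with two carbon-carbon double bonds, C8-C3 and C6-C4, joined through the single bond C3-C6. Each end of that chain is a bare methylene: C8 and C4 carry two hydrogens each and no other group. The substituents stand on the two inner carbons: C3 bears a methyl group and C6 bears a fluorine. The partner is `[O:1]=[CH:2]C(F)(F)F`, trifluoroacetaldehyde, whose carbonyl carbon C2 bears one hydrogen and a trifluoromethyl group, and whose double bond C2-O1 is the one that reacts.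

Two bonds form, and both join the two molecules: C8-C2 is a new carbon-carbon bond and C4-O1 is a new carbon-oxygen bond. No bond breaks outright. C8-C3 drops to a single bond, C6-C4 drops to a single bond, and C2-O1 drops to a single bond. C3-C6 rises to a double bond, the one double bond of the drawn product.

That product, `C[C:3]1=[C:6](F)[CH2:4][O:1][C@H:2](C(F)(F)F)[CH2:8]1`, is a six-membered ring of five carbons and one oxygen. Its new double bond carries the methyl group at C3 and the fluorine at C6, and C2 now bears the ring oxygen, C8, its hydrogen and the trifluoromethyl group, drawn as a stereocentre.

Both barriers are electronic energies in the gas phase, counted from the separated molecules, on geometries from B3LYP-D3(BJ)/def2-SVP. The barrier of this step: 18.2 kcal/mol at M06-2X/def2-TZVP; 18.0 kcal/mol at ωB97M-V/def2-TZVP; the move, -0.2 kcal/mol. The 638 steps of its class computed alike show -0.2 kcal/mol in the median for that change, eight of ten between -1.2 kcal/mol and +0.8 kcal/mol: this step lies inside that span. Between M06-2X/def2-TZVP and ωB97M-V/def2-TZVP the class's median move is small, -0.2 kcal/mol: on a next step of this class computed alike it is the allowance that counts: 1.0 kcal/mol around the barrier at M06-2X/def2-TZVP with the median added, as in eight of ten or more of these steps. For this step too the sum came within the allowance: 18.0 kcal/mol, 0.0 kcal/mol from its barrier at ωB97M-V/def2-TZVP.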